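`C[C:9]1=[C:8](Br)[C@H:6]2CC[C@@H:5]1[C:1]2=[O:3]`

Notes to self on this step, reactant first. C9 carries a methyl group and C8 a bromine, and the two are joined by the drawn double bond. C5 sits next to C9 and C6 sits next to C8. Both of these bridgeheads hold one hydrogen and are drawn as stereocentres, and a chain of two methylene groups links them. C1 is the ketone carbon, double-bonded to O3, and it bridges C5 and C6 on its own. Three links therefore join the bridgeheads: C1, the C9 and C8 pair, and the methylene pair. The methyl side and the bromine side differ, so C5 and C6 are two different atoms.

The drawn step: `C[C:9]1=[C:8](Br)[C@H:6]2CC[C@@H:5]1[C:1]2=[O:3]>>C[C:9]1=[CH:5]CC[CH:6]=[C:8]1Br.[C-:1]#[O+:3]`

The step drawn here, read from left to right, is a cheletropic loss of carbon monoxide from a cyclic ketone to a diene.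

Reading off the two sides, C6-C1 breaks and C5-C1 breaks. C6-C8 rises to a double bond, C9-C5 rises to a double bond, C1-O3 rises to a triple bond, and C8-C9 drops to a single bond. C1 and O3 leave as carbon monoxide, drawn with a formal negative charge on C1 and a formal positive charge on O3. What stays behind is one ring made of C5, C9, C8, C6 and the two methylene carbons. The methyl group stays on C9 and the bromine stays on C8.

The forecaster pictured both bonds to C1 breaking in a single event with no intermediate, a path in one stage. It reasoned that the electrons of those two bonds would flow into the new double bonds. The forecaster reasoned that the conjugated diene and the very stable carbon monoxide would give the step a strong pull. It argued that this pull and weak bridge bonds would keep the barrier down. The forecaster thought the bromine on C8 would better accommodate the electron density building at C6. It expected C6-C1 to lengthen ahead of C5-C1 on that account. The forecaster expected an early transition state from the same strong pull.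

Three things to ask along the path: where does the transition state lie, how high is it, and do the two bonds to C1 go in step? What follows is electronic energy at B3LYP-D3(BJ)/def2-SVP in the gas phase wherever nothing else is named, with each barrier counted from the minimum at the reactant end of the path. The bond orders are of Wiberg's kind, in the IAO basis.

The first place to look is the pair of bonds to C1. At 49% of the stretch of the path in which the bonds change the electronic energy at B3LYP-D3(BJ)/def2-SVP in the gas phase is 35.6 kcal/mol above the minimum at the reactant end of the path, with C6-C1 at 2.09 Å (bond order 0.40), C5-C1 at 2.11 Å (0.39).

Where does the transition state lie? The transition state lies at 49% of the stretch of the path in which the bonds change. The blind forecast that the transition state would be early does not hold: judged by how far the bond changes have come, the transition state is central.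

The climb to the transition state comes out as a barrier of 35.6 kcal/mol in electronic energy above the minimum at the reactant end of the path at B3LYP-D3(BJ)/def2-SVP in the gas phase. Beside it stands a barrier of 38.7 kcal/mol in electronic energy above the minimum at the reactant end of the path at ωB97M-V/def2-TZVP//B3LYP-D3(BJ)/def2-SVP in the gas phase. As for the height, the blind forecast of 23.0 kcal/mol for the barrier in electronic energy above the minimum at the reactant end of the path at B3LYP-D3(BJ)/def2-SVP in the gas phase came out 12.6 kcal/mol too low.

Do C5-C1 and C6-C1 change together or one after the other? C6-C1 is half changed at 45% of the stretch of the path in which the bonds change, and C5-C1 is half changed at 44% of that stretch. At the transition state, C5-C1 and C6-C1 are about equally far along. On the sequence, the blind forecast that C6-C1 would change before C5-C1 along the path does not hold: along the path C5-C1 and C6-C1 change together. And the shape of the path: the forecast that the path would run in one stage holds: the path runs in one stage.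

Past the saddle point, the same two bonds to C1 are what to watch. At 73% of the stretch of the path in which the bonds change the electronic energy at B3LYP-D3(BJ)/def2-SVP in the gas phase is 29.2 kcal/mol above the minimum at the reactant end of the path, with C6-C1 at 2.36 Å (bond order 0.15), C5-C1 at 2.37 Å (0.15). At 73% of that stretch the path is not yet at its end: the energy there lies 20.5 kcal/mol above the minimum at the product end of the path. The calculation gives an 8.7 kcal/mol reaction energy in electronic energy between the minima at the two ends of the path at B3LYP-D3(BJ)/def2-SVP in the gas phase. The forecast of a strong pull does not hold in electronic energy at this level: between those minima the step runs uphill.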